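`C[C:6](=[S:7])[O:3][c:2]1cccc(-c2cccc(C#N)c2)c1`

The bonds to be made and broken are C2-S7 and C2-O3, in this reaction: `C[C:6](=[S:7])[O:3][c:2]1cccc(-c2cccc(C#N)c2)c1>>C[C:6]([S:7][c:2]1cccc(-c2cccc(C#N)c2)c1)=[O:3]`. As drawn, from left to right, this step is a 1,3 shift of an aryl group from oxygen to sulfur in O-aryl thiono compounds.

The reactant is a thiono ester of acetic acid. Its central carbon, C6, carries a methyl group, a double bond to S7 and a single bond to O3. O3 links C6 to C2, a carbon of a benzene ring, and C2 has no partners beyond O3 and its two ring neighbours. At the position meta to C2, that ring is joined by a single bond to a second benzene ring. The second ring has a cyano group meta to that link, and each ring carries four hydrogens. S7 has no bond to any atom but C6.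

The four reacting atoms form a chain in the reactant: S7, C6, O3, C2. S7 and C2 stand at its two ends, with O3 and C6 between them. C2-O3 breaks and C2-S7 forms, which passes the ring carbon from oxygen to sulfur. O3-C6 rises to a double bond. C6-S7 drops to a single bond.

The product is a thioester. C2 now bears S7, S7 bridges the ring and C6, and C6 bears O3 as a carbonyl oxygen.

The two barriers told here count from the reactant at its lowest located minimum; in this class one molecule passes through the saddle point; all at B3LYP-D3(BJ)/def2-SVP, geometries and harmonic frequencies too, as an ideal gas at 298.15 K and 1 atm. To the electronic barrier are added the changes in zero-point energy and thermal enthalpy and the entropy term, which is minus the temperature times the change in entropy. This step's barrier: 41.8 kcal/mol in electronic energy, 40.2 kcal/mol in free energy; the correction is -1.6 kcal/mol. The corrections of 253 counted steps of the class have a median of -1.1 kcal/mol; four fifths lie from -1.8 kcal/mol to -0.4 kcal/mol; the step told here lies inside that range. A margin of 0.7 kcal/mol around the electronic barrier less 1.1 kcal/mol took in at least four in five of these steps: keep it for a further step. Applied here the rule yields 40.7 kcal/mol, the calculation 40.2 kcal/mol; that leaves 0.5 kcal/mol, which is inside the margin.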